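`[CH2:4](C(C)C)[N:7]1[C@H:8]([CH2:5][CH2:2][CH2:1][CH2:3]1)[CH2:6]n1c(c2CN(Cc3c(cc(C)cc3)C)CCc2n(c1=O)Cc1c(F)cccc1F)=O`

A methylene group, C6, and an isobutyl chain, attached through its methylene C4, sit directly on the moving ring of `[CH2:4](C(C)C)[N:7]1[C@H:8]([CH2:5][CH2:2][CH2:1][CH2:3]1)[CH2:6]n1c(c2CN(Cc3c(cc(C)cc3)C)CCc2n(c1=O)Cc1c(F)cccc1F)=O`. C6 hangs from the ring carbon C8 and leads to the nitrogen between the carbonyl groups of a uracil-type ring. C4 hangs from the ring nitrogen N7, the neighbour of C8. The remaining ring atoms, C5, C2, C1 and C3, are bare methylene groups running from C8 around to N7. The uracil-type ring is fused to a partly saturated nitrogen ring, whose nitrogen carries a dimethylbenzyl group, and the other uracil nitrogen carries a difluorobenzyl group. The motion belongs to the ring at the end of the C6 link.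

The motion is a piperidine ring moving out of its chair.

The drawing fixes the bonds and the configuration at C8, and it leaves the shape of the ring open.

A neural network potential named OrbMol v2 provided both geometries and energies.

Which chair does the ring hold at the start, and which of the groups on C8 and N7 is axial in it? The chair is the one in which C6 on C8 is equatorial and C4 on N7 is axial. Does an axial group mark this chair as the poorer of the pair? A chair with an axial group need not be the lower of the ring's two chairs. Where does the ring go from there? The two minima are a chair and a twist-boat. Does the geometry at N7 change on the way, with C4 attached? The total of the bond angles around N7 is about 335° in the chair, 336° in the transition state and about 340° in the twist-boat. How far does the fold of the ring change? The total pucker of the ring goes from 0.57 Å in the chair to 0.58 Å at the transition state and to 0.76 Å in the twist-boat.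

The potential approximates ωB97M-V/def2-TZVPD.

The energies follow the same three points.

Gas-phase electronic energy is meant, counted from the starting minimum, except where stated.

The climb from the chair to the saddle point costs an 8.6 kcal/mol barrier in electronic energy.

One initial conformer stands behind the barrier.

Thermal terms turn this into a free energy barrier of 8.5 kcal/mol at 298 K (low modes treated after Grimme). The second minimum sits 5.3 kcal/mol above the first in electronic energy. The free energy of the step at 298 K comes to 4.7 kcal/mol. The twist-boat empties back over a return barrier of 3.3 kcal/mol in electronic energy. Does the path reach the far chair?

The opposite chair lies beyond this step and was not computed.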